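Both reactions start from two ketene molecules and end in a four-membered dione ring, `O=[C:3]1[CH2:6][C:2](=O)[CH2:5]1` in the hydrogen member and `O=[C:3]1[CH2:6][C:2](=O)[CH:5]1F` in the fluoro member. Two bonds form, C6-C2 and C3-C5: the methylene carbon C6 of one molecule joins the carbonyl carbon C2 of the other, and the carbonyl carbon C3 joins the terminal carbon C5. One thing differs between the members. In the hydrogen member C5 carries two hydrogens, whereas in the fluoro member, with `O=C=CF` as the second ketene, one of them is replaced by fluorine. The varied group therefore sits directly on an atom that gains a bond, and the other ketene, `C=C=O`, is the same in both reactions.

From these structures the forecaster reasoned that fluorine would pull density from C5 and weaken that carbon as the nucleophilic end of the C3-C5 bond. The forecaster mistakenly thought that the fluorine lone pairs would stabilise the ketene, which fluorine in fact destabilises, and so make its distortion toward the ring more demanding. The forecaster expected some gain at the electrophilic C2, but it judged that gain to be smaller than the loss at C5. Lone-pair repulsion should add a further penalty as C5 approaches C3. The parent reaction would carry none of these penalties, and the forecaster expected the hydrogen member to have the lower barrier. The forecaster reasoned that one fluorine on a partly bonded carbon would have a moderate effect, and it guessed a value for the gap.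

Barriers are counted from the separated molecules; unless something else is named they are given in electronic energy, in the gas phase, at ωB97M-V/def2-TZVP//B3LYP-D3(BJ)/def2-SVP. Concerning the direction of the effect, the blind forecast that the hydrogen member would have the lower barrier does not hold: the barrier in electronic energy above the separated molecules at ωB97M-V/def2-TZVP//B3LYP-D3(BJ)/def2-SVP in the gas phase for the hydrogen member, 22.9 kcal/mol, is higher than that for the fluoro member, 9.6 kcal/mol. The blind forecast of 3.0 kcal/mol for the gap by which the hydrogen member would lie below the other, both barriers taken in electronic energy above the separated molecules at ωB97M-V/def2-TZVP//B3LYP-D3(BJ)/def2-SVP in the gas phase, came out 16.3 kcal/mol too large. In the calculation, the barrier in electronic energy above the separated molecules at ωB97M-V/def2-TZVP//B3LYP-D3(BJ)/def2-SVP in the gas phase of the fluoro member lies 13.3 kcal/mol below that of the hydrogen member.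

What differs at the two transition states, bond by bond? Bond orders are Wiberg bond orders in the IAO basis, at B3LYP-D3(BJ)/def2-SVP. The fluorine stands on C5, and the first bond to examine is the one that closes at this atom. For this bond, C3-C5 at the transition state of the hydrogen member, 2.57 Å, is shorter than that bond at the transition state of the fluoro member, 2.80 Å. In terms of bond order, the share of its change in bond order that C3-C5 has made at the transition state of the hydrogen member, 21%, is larger than that at the transition state of the fluoro member, 11%. The second new bond joins the two carbons that carry no varied group on either side of the bond. Turning to it, C6-C2 at the transition state of the fluoro member, 1.81 Å, is longer than that bond at the transition state of the hydrogen member, 1.74 Å. By the same measure, the share of its change in bond order that C6-C2 has made at the transition state of the fluoro member, 58%, is smaller than that at the transition state of the hydrogen member, 67%.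

Within each member the two bonds can then be set against each other. In the optimised structures, at the transition state of the hydrogen member, C6-C2 is further along than C3-C5, and at the transition state of the fluoro member, C6-C2 is further along than C3-C5. As for position along the path, the transition state of the hydrogen member is central, and the transition state of the fluoro member is early.

Each step ends in the closed ring: the reaction energy in electronic energy between the separate, relaxed molecules of the two sides at ωB97M-V/def2-TZVP//B3LYP-D3(BJ)/def2-SVP in the gas phase for the hydrogen member, -23.2 kcal/mol, is higher than that for the fluoro member, -33.7 kcal/mol. The barrier in electronic energy above the separated molecules at B3LYP-D3(BJ)/def2-SVP in the gas phase for the hydrogen member, 18.9 kcal/mol, is higher than that for the fluoro member, 5.9 kcal/mol.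

How does the C3-C5 distance at the transition state go with the barrier?

In this pair the lower barrier in electronic energy above the separated molecules at ωB97M-V/def2-TZVP//B3LYP-D3(BJ)/def2-SVP in the gas phase goes with the longer C3-C5 distance at the transition state.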